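Start with the two partners as drawn. In `C/[N:9]=[N+:6](\C)[N-:3]C(=O)C(F)(F)F` the trifluoroacetyl group sits on N3, and a methyl group sits on each of N6 and N9. The alkyne `[CH:1]#[C:2]C` carries a plain hydrogen on C1 and a methyl group on C2, and in `C#CC(F)(F)F` a trifluoromethyl group takes the place of that methyl group.

Where does the change sit, then? Right on C2, an atom that gains a bond. N3-C2 forms, N9-C1 forms, and the reacting atoms make a ring of five atoms. You can see the result in `C[C:2]1=[CH:1][N:9](C)[N:6](C)[N:3]1C(=O)C(F)(F)F`: three nitrogens in a row, closed by C1 and C2, with a double bond drawn between those two carbons.

What would you expect from the structures alone? The forecaster reasoned that the three-nitrogen partner would give electrons into the empty orbital of the alkyne. It expected a methyl group to push that orbital up. It expected a trifluoromethyl group to pull density out of the triple bond and to pull that orbital down. The forecaster thought that the size of the trifluoromethyl group should give back part of this gain at the forming bond to N3. The forecaster concluded that the trifluoromethyl member would have the lower barrier, and it guessed a definite size for the gap.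

Unless something else is named, an energy here is an electronic energy at ωB97M-V/def2-TZVP on geometries from B3LYP-D3(BJ)/def2-SVP in the gas phase, and a barrier is counted from the separated molecules. The blind forecast that the trifluoromethyl member would have the lower barrier holds: the barrier in electronic energy above the separated molecules at ωB97M-V/def2-TZVP//B3LYP-D3(BJ)/def2-SVP in the gas phase for the methyl member, 12.7 kcal/mol, is higher than that for the trifluoromethyl member, 10.9 kcal/mol. As for the size of the gap, the blind forecast of 3.0 kcal/mol for the gap by which the trifluoromethyl member would lie below the other, both barriers taken in electronic energy above the separated molecules at ωB97M-V/def2-TZVP//B3LYP-D3(BJ)/def2-SVP in the gas phase, came out 1.2 kcal/mol too large, which counts as a hit. Side by side, the barrier in electronic energy above the separated molecules at ωB97M-V/def2-TZVP//B3LYP-D3(BJ)/def2-SVP in the gas phase of the trifluoromethyl member lies 1.8 kcal/mol below that of the methyl member.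

Now go inside the two transition states, and take the forming bonds one at a time. The change sits on C2. The bond to inspect now is N3-C2. How long is it in each member? The calculation finds that N3-C2 at the transition state of the methyl member, 2.28 Å, is longer than that bond at the transition state of the trifluoromethyl member, 2.19 Å. What about the other new bond, at the terminal carbon C1? In the optimised structures, N9-C1 at the transition state of the methyl member, 2.05 Å, is shorter than that bond at the transition state of the trifluoromethyl member, 2.12 Å.

Next, read across each transition state from one forming bond to the other. For the methyl member, N9-C1 at the transition state of the methyl member, 2.05 Å, is shorter than N3-C2, 2.28 Å. For the trifluoromethyl member, N3-C2 at the transition state of the trifluoromethyl member, 2.19 Å, is longer than N9-C1, 2.12 Å.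

Distances are one measure. How far has each bond come in its change? The bond orders are of Wiberg's kind, in the IAO basis, at B3LYP-D3(BJ)/def2-SVP. The two members are about the same in the share of its change in bond order that N9-C1 has made and the share of its change in bond order that N3-C2 has made, all at the transition state. Keep your eye on the trifluoromethyl member for a moment: N9-C1 and N3-C2 are about equally far along at the transition state of the trifluoromethyl member. And where do these saddle points stand on the path? The transition state is early in both members.

Where does the step end, once the ring is closed? The reaction energy in electronic energy between the separate, relaxed molecules of the two sides at ωB97M-V/def2-TZVP//B3LYP-D3(BJ)/def2-SVP in the gas phase for the trifluoromethyl member, -63.7 kcal/mol, is lower than that for the methyl member, -61.5 kcal/mol. For comparison, the barrier in electronic energy above the separated molecules at B3LYP-D3(BJ)/def2-SVP in the gas phase for the methyl member, 6.0 kcal/mol, and that for the trifluoromethyl member, 5.1 kcal/mol, are about the same.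

Does the N3-C2 distance at the transition state go along with the barrier here?

In this pair the lower barrier in electronic energy above the separated molecules at ωB97M-V/def2-TZVP//B3LYP-D3(BJ)/def2-SVP in the gas phase goes with the shorter N3-C2 distance at the transition state.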